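`C[C@@H]1[C@H]2C[C@@H](C[C@H]1[N:3](CCC[CH2:7][Br:5])Cc1cnc(C(C)(C)C)[nH]1)C2(C)C`

The tertiary amine nitrogen N3 in `C[C@@H]1[C@H]2C[C@@H](C[C@H]1[N:3](CCC[CH2:7][Br:5])Cc1cnc(C(C)(C)C)[nH]1)C2(C)C>>C[C@@H]1[C@H]2C[C@@H](C[C@H]1[N+:3]1(Cc3cnc(C(C)(C)C)[nH]3)CCC[CH2:7]1)C2(C)C.[Br-:5]` bears three carbon groups: a ring carbon of the bicyclic skeleton, a methylene linked to the tert-butyl-substituted imidazole ring, and a four-carbon chain whose terminal carbon C7 carries Br5. In kind, the step is a cyclisation in which an amine displaces bromide from its own chain. N3-C7 forms and C7-Br5 breaks. The drawn product holds a five-membered ring and a positively charged nitrogen, beside the bromide anion.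

From the structures one would expect charge to separate as the nitrogen attacks C7 from the back, and only the attraction between the ammonium centre and the departing bromide should offset that cost. The forecaster reasoned that the transition state would be late, with the carbon-bromine bond stretched and the new nitrogen-carbon bond advanced. A five-membered closure should carry a small penalty, and an electron-rich tertiary nitrogen should lower the barrier further. The substituents on the nitrogen should cost energy once it is four-coordinate, and a short tether that bends the approach should cost some orbital overlap. The forecaster expected the bent approach and these substituents to lengthen the forming nitrogen-carbon bond.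

The calculated reactant has C7-Br5 at 1.95 Å at the reactant end of the path. The optimised saddle point shows lengths of 2.03 Å for N3-C7 and 2.49 Å for C7-Br5 at the saddle. The forecast of 2.05 Å for N3-C7 ended up 0.02 Å too long. On the breaking bond, the guess of 2.55 Å for C7-Br5 lay 0.06 Å too long. The product has an N3-C7 length of 1.51 Å at the path's end. GFN2-xTB gave the Wiberg bond orders. The transition state carries a bond order of 0.33 for N3-C7 at the saddle and a bond order of 0.55 for C7-Br5. By these bond orders, the saddle lies earlier than the late one that was forecast.

Now the energy. The scale is gas-phase electronic energy, from the path's first minimum, if nothing else is said. A neural network potential named OrbMol v2 gave the geometries and energies. The calculation returns a 24.9 kcal/mol barrier. The blind guess of 21.0 kcal/mol for the barrier turned out 3.9 kcal/mol too low. The step closes with a -7.7 kcal/mol reaction energy between the minima at either end, the products lying together as an ion pair. The path started from a single starting conformer. The potential imitates ωB97M-V in def2-TZVPD.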